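Drawn with its labels, the step under discussion is `O=[CH:2][CH:6](C[C:3](O)=[O:5])[OH:1]>>O=[CH:2][C:3](O)(C[CH:6]=[O:1])[OH:5]`. The steps of one class all share one pattern of changing bonds between the same elements; in this step a carbon-carbon bond forms, a hydrogen-oxygen bond forms, a carbon-carbon bond breaks, a hydrogen-oxygen bond breaks, a carbon-oxygen single bond becomes a double bond and a carbon-oxygen double bond becomes a single bond; the members are steps that start from one molecule, taken from two public data sets and computed anew. Of a structure only the changing bonds, and which of them have an atom in common, decide on membership; 10 non-hydrogen atoms is the largest member's size.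

The bonds to be made are C3-C2 and O5-H1; the bonds to be broken are C2-C6 and O1-H1. The reactant, `O=[CH:2][CH:6]([OH:1])C[C:3](=[O:5])O`, is a chain of four carbons with an aldehyde carbon, C2, at one end and a carboxylic acid carbon, C3, at the other. C2 is joined to C6, which carries one hydrogen and the hydroxyl group O1-H1. A methylene group links C6 to C3, and C3 bears the carbonyl oxygen O5 and a hydroxyl group. C6-O1 rises to a double bond, and C3-O5 drops to a single bond. At the saddle point the reacting atoms C3, C2, C6, O1, H1 and O5 form a ring of six atoms. The product, `[O:1]=[CH:6]C[C:3](O)([OH:5])[CH:2]=O`, is an isomer of the reactant, and both are neutral as drawn. In it C3 bears two hydroxyl groups and the aldehyde group of C2 beside the methylene group, and C6 is now an aldehyde carbon.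

Barriers from the minimum at the reactant end of the path, in electronic energy, in the gas phase, on geometries optimised at B3LYP-D3(BJ)/def2-SVP. +0.4 kcal/mol: by so much this step's barrier moves from M06-2X/def2-TZVP, 74.1 kcal/mol, to ωB97M-V/def2-TZVP, 74.5 kcal/mol. That move has a median of +0.4 kcal/mol in its class (178 steps computed alike) and runs from -0.5 kcal/mol to +2.2 kcal/mol in eight of ten: this step lies inside that span. The class's median move is small, +0.4 kcal/mol, so it is the allowance that counts; take the barrier at M06-2X/def2-TZVP of a next step computed alike and add the median of its class; the barrier at ωB97M-V/def2-TZVP should lie within 1.8 kcal/mol of that: it held in eight of ten or more of these steps. Left as it stands, this step's 74.1 kcal/mol at M06-2X/def2-TZVP lies 0.4 kcal/mol from its barrier at ωB97M-V/def2-TZVP; once the median is added the distance is 0.0 kcal/mol (the sum: 74.5 kcal/mol): within the allowance. This step belongs to the 178 steps counted.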